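`C[BH-:5](C)[O+:8]=[CH:4]Cc1ccoc1`

The bond to be made is H5-C4 and the bond to be broken is B5-H5, in the reaction as drawn: `C[BH-:5](C)[O+:8]=[CH:4]Cc1ccoc1>>C[B:5](C)[O:8][CH2:4]Cc1ccoc1`. As drawn, from left to right, this step is a hydride shift from boron to carbon in the Lewis adduct of a borane and a carbonyl compound. The reactant `C[BH-:5](C)[O+:8]=[CH:4]Cc1ccoc1` is a single molecule that carries two formal charges and is neutral overall. Boron atom B5 carries the negative charge and bears four atoms: the carbons of two methyl groups, H5 and O8. Oxygen atom O8 carries the positive charge; it is singly bonded to B5 and doubly bonded to C4. Carbon atom C4 bears one hydrogen, which has no label, and a methylene group. That methylene group leads to a furan ring of five atoms, four carbons and one oxygen, and it is attached at a ring carbon one atom removed from the ring oxygen. The two methyl groups on B5, the methylene group and the ring carry no labels, and none of their bonds stands among those that change. B5 and C4 are both bonded to O8, so the hydrogen H5 passes from one neighbour of O8 to the other. In the same step C4-O8 drops to a single bond, while B5-O8 is drawn as a single bond on both sides. In the product `C[B:5](C)[O:8][CH2:4]Cc1ccoc1` the formal charges are gone: B5 bears three atoms, the two methyl carbons and O8, and C4 has become a methylene carbon with two hydrogens, the former H5 among them. On geometries from B3LYP-D3(BJ)/def2-SVP throughout: electronic energies in the gas phase, with barriers from the reactant at its lowest located minimum. From B3LYP-D3(BJ)/def2-SVP to ωB97M-V/def2-TZVP this step's barrier goes from 11.6 kcal/mol to 10.6 kcal/mol: by -1.0 kcal/mol. Its class, 120 steps computed alike, has a median of -1.8 kcal/mol for that change, with eight of ten from -2.6 kcal/mol to -0.8 kcal/mol: this step lies inside that span. Add the class's median to a barrier at B3LYP-D3(BJ)/def2-SVP: in eight of ten or more of these steps the sum lay within 1.0 kcal/mol of the barrier at ωB97M-V/def2-TZVP; on a next step of the class allow for as much. On this step itself 11.6 kcal/mol with the median added gives 9.8 kcal/mol, 0.8 kcal/mol from the 10.6 kcal/mol at ωB97M-V/def2-TZVP: within that allowance; without the median added the miss is 1.0 kcal/mol; this step is one of the 120 steps counted.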